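Two bonds have to be made in `O=C1CC/[N+:1](=[CH:6]/c2ccccc2)[N-:9]1.C[CH:8]=[O:2]>>C[C@@H:8]1[C@H:6](c2ccccc2)[N:1]2CCC(=O)[N:9]2[O:2]1`: C6-C8 and N9-O2. Nothing has to break outright. C6-N1 drops to a single bond, and C8-O2 drops to a single bond. What does each molecule bring to this?

In the first reactant the two nitrogens stand in a five-membered ring together with a carbonyl group. N1 bears the positive formal charge and is joined to C6, which carries a phenyl group. N9 bears the negative formal charge. In the second reactant C8 carries a methyl group and is double-bonded to O2. The new ring is built from C6, C8, O2, N9 and N1. What kind of step is this, then?

As drawn, from left to right, this step is a 1,3-dipolar cycloaddition of an azomethine imine to a carbonyl group.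

This way round is one of two ways in which these two partners could add; calculation alone does not settle which way such partners take in an experiment.

The transition state of this path is exo. How high does it lie above the two separated molecules, and is there one answer to that, or several?

Take the bare number to begin with: here the level is ωB97M-V/def2-TZVP//B3LYP-D3(BJ)/def2-SVP in the gas phase, energies are told in electronic energy and a barrier is measured from the separated molecules, save where something else is named. The calculation arrives at a barrier that comes to 26.3 kcal/mol above the separated molecules, in electronic energy at ωB97M-V/def2-TZVP//B3LYP-D3(BJ)/def2-SVP in the gas phase.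

What happens to that number once the vibrations of the molecules enter? Zero-point energy is the vibrational energy that a molecule retains even in its lowest vibrational state. The first correction brings a barrier that comes to 28.5 kcal/mol above the separated molecules, in electronic energy with zero-point energy at ωB97M-V/def2-TZVP//B3LYP-D3(BJ)/def2-SVP in the gas phase. Next comes a barrier that comes to 27.4 kcal/mol above the separated molecules, in enthalpy at ωB97M-V/def2-TZVP//B3LYP-D3(BJ)/def2-SVP in the gas phase.

Where does the saddle point stand once free energy is the measure? The simplest form yields a barrier that comes to 41.7 kcal/mol above the separated molecules, in free energy (harmonic, 1 atm) at ωB97M-V/def2-TZVP//B3LYP-D3(BJ)/def2-SVP in the gas phase.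

Does the handling of the low modes matter? The other handling brings a barrier that comes to 42.1 kcal/mol above the separated molecules, in free energy (low modes after Grimme, 1 atm) at ωB97M-V/def2-TZVP//B3LYP-D3(BJ)/def2-SVP in the gas phase.

And the standard state? On the simplest form, the new standard state leads to a barrier that comes to 39.8 kcal/mol above the separated molecules, in free energy (harmonic, 1 M) at ωB97M-V/def2-TZVP//B3LYP-D3(BJ)/def2-SVP in the gas phase. On the other handling, it leads to a barrier that comes to 40.2 kcal/mol above the separated molecules, in free energy (low modes after Grimme, 1 M) at ωB97M-V/def2-TZVP//B3LYP-D3(BJ)/def2-SVP in the gas phase.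

What remains if the kind of energy stays bare and the method is exchanged on the same structures? With the saddle point and the minima on both sides kept as optimised at B3LYP-D3(BJ)/def2-SVP, the barrier in electronic energy above the separated molecules in the gas phase comes to 26.0 kcal/mol at B3LYP-D3(BJ)/def2-SVP, 24.9 kcal/mol at M06-2X/6-31G(d), 23.2 kcal/mol at PBE0-D3(BJ)/def2-SVP, 26.8 kcal/mol at PBE0-D3(BJ)/def2-TZVP and 26.3 kcal/mol at ωB97M-V/def2-TZVP. Now each of the others goes beside the level of the geometry. For the first pair, with B3LYP-D3(BJ)/def2-SVP as the reference, M06-2X/6-31G(d)//B3LYP-D3(BJ)/def2-SVP gives a barrier, counted from the separated molecules, that is 1.1 kcal/mol lower, in electronic energy in the gas phase. For the second pair, with B3LYP-D3(BJ)/def2-SVP as the reference, PBE0-D3(BJ)/def2-SVP//B3LYP-D3(BJ)/def2-SVP gives a barrier, counted from the separated molecules, that is 2.8 kcal/mol lower, in electronic energy in the gas phase. For the third pair, with B3LYP-D3(BJ)/def2-SVP as the reference, PBE0-D3(BJ)/def2-TZVP//B3LYP-D3(BJ)/def2-SVP moves the barrier, counted from the separated molecules, by no more than 0.8 kcal/mol, in electronic energy in the gas phase: the two values count as about the same.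

Where does the step lead, once the saddle point is passed? The path shows a 21.3 kcal/mol reaction energy between the minima at the two ends of the path, in electronic energy at ωB97M-V/def2-TZVP//B3LYP-D3(BJ)/def2-SVP in the gas phase. The same path shows a 30.4 kcal/mol reaction energy between the minima at the two ends of the path, in electronic energy at B3LYP-D3(BJ)/def2-SVP in the gas phase.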